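`C[Si](C)(C)C[n:8]1[n:3][c:5](C)[o:9][c:6]1=O>>C[Si](C)(C)C[N-:8][N+:3]#[C:5]C.O=[C:6]=[O:9]`

`C[c:5]1[n:3][n:8](C(F)(F)F)[c:6](=O)[o:9]1>>C[C:5]#[N+:3][N-:8]C(F)(F)F.O=[C:6]=[O:9]`

The two reactions drawn here belong to one class: read from left to right, each is a loss of carbon dioxide from a 1,3,4-oxadiazol-2(3H)-one to a nitrile imine.

The single change between the two structures is the group on N8: the (trimethylsilyl)methyl member carries a (trimethylsilyl)methyl group there, the trifluoromethyl member a trifluoromethyl group. The rest of the two drawings is identical. Each reactant is a five-membered ring bearing a methyl group and a carbonyl oxygen. The ring runs from N8 through N3, C5, O9 and C6 back to N8; C5 bears the methyl group and C6 the carbonyl oxygen. In both members two ring bonds break, C5-O9 and N8-C6, and the drawing shows no new bond between atoms that were unconnected. The varied group therefore sits on an atom that loses a bond: N8 gives up its link to C6 and keeps the group and N3. C6-O9 rises to a double bond, so C6 departs with both its oxygens as carbon dioxide, a product common to both members. The other product is a nitrile imine. In it, C5 keeps its methyl group and is drawn with a triple bond to N3, which carries a positive formal charge, while N8, bonded to N3 and bearing the varied group, carries a negative one.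

The geometries come from B3LYP-D3(BJ)/def2-SVP for both kinds of energy, the harmonic frequencies from the same level; the barriers are told at B3LYP-D3(BJ)/def2-SVP, in the gas phase, all of them; gaps of 1.0 kcal/mol or less are left uncalled; the two barriers have one kind of zero: the reactant at its lowest located minimum; the free energies are for 298.15 K, each molecule taken as an ideal gas at 1 atm.

The barriers in electronic energy are 55.0 kcal/mol for the (trimethylsilyl)methyl member and 50.2 kcal/mol for the trifluoromethyl member; the trifluoromethyl member's is the lower by 4.8 kcal/mol.

In free energy the calculation gives 50.6 kcal/mol for the (trimethylsilyl)methyl member and 45.4 kcal/mol for the trifluoromethyl member; the trifluoromethyl member's is the lower by 5.2 kcal/mol.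

Going from electronic energy to free energy, the barrier of the (trimethylsilyl)methyl member moves by -4.4 kcal/mol, that of the trifluoromethyl member by -4.8 kcal/mol; the gap, the trifluoromethyl member's barrier less the (trimethylsilyl)methyl member's, goes from -4.8 kcal/mol to -5.2 kcal/mol: a move of 0.4 kcal/mol.

With 86 pairs of 41 reactions of this class counted, a single barrier moves by a median of 5.6 kcal/mol, the gap of a pair by a median of 0.5 kcal/mol, signs left aside; eight of ten gaps keep within 1.2 kcal/mol; where the gap is called in electronic energy, in 29 pairs, the order holds in free energy in 28, turns in none and is too close to call in 1; this pair is among those counted.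

If a further pair of this class is in question, the gap in electronic energy carries over to free energy as it is, within 1.2 kcal/mol in eight cases of ten; against a gap's 0.5 kcal/mol, a barrier's own median move is 5.6 kcal/mol: twice as much or more; how true the harmonic treatment is lies outside these numbers.

With 0.4 kcal/mol, the move of this pair's gap lies within the 1.2 kcal/mol that eight of ten keep; the trifluoromethyl member has the lower barrier in electronic energy and in free energy alike: the order holds.

How often such an estimate holds was counted on some computed cases of the class; for further cases it may hold less often.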